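What sits on the reacting atoms of `O=[C:4]1[CH2:2]/[C:6](=C/Cc2ccccc2)[O:3]1>>O=[C:4]=[O:3].C(Cc1ccccc1)=[C:6]=[CH2:2]`? The step drawn here, read from left to right, is a loss of carbon dioxide from a 4-alkylidene beta-lactone to an allene.

The reactant holds a four-membered ring with one oxygen in it. C4 is the carbonyl carbon: it bears the exocyclic oxygen and is bonded to the ring oxygen O3 and to C2. C2 is a methylene carbon with two hydrogens. C6 is bonded to C2 and O3, and outside the ring it has a double bond to a carbon that bears one hydrogen and a benzyl group.

Which bonds of the ring change? C2-C4 breaks and O3-C6 breaks; these two bonds share no atom. C2-C6 rises to a double bond, and C4-O3 rises to a double bond.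

What is new in the two products? C4 and its two oxygens make up `O=[C:4]=[O:3]`, where C4 now bears a double bond to each oxygen. C2, C6 and the benzyl-bearing carbon make up the allene `[CH2:2]=[C:6]=CCc1ccccc1`: C6 now bears two double bonds and C2 is a terminal methylene end.

In this class one molecule passes through the saddle point; level, geometries and harmonic frequencies: B3LYP-D3(BJ)/def2-SVP, gas phase; both barriers count from the reactant at its lowest located minimum. At absolute zero the vibrations still hold energy, the zero-point energy; its change up to the saddle point corrects the electronic barrier. This step's barrier goes from 44.3 kcal/mol in electronic energy to 41.3 kcal/mol with zero-point energy: by -3.0 kcal/mol. In the 60 steps counted for this class the median correction is -3.0 kcal/mol, four in five from -3.3 kcal/mol to -2.7 kcal/mol; this step's correction lies inside that range. Taking 3.0 kcal/mol off the electronic barrier of each of these steps gave the one with zero-point energy to within 0.3 kcal/mol in at least four cases in five: the margin to keep. For this step the median correction gives 41.3 kcal/mol, the computed barrier 41.3 kcal/mol: a gap of 0.0 kcal/mol, inside the margin.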